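Notes to self on a hydrogen shift in a formyl imidazole. On seeing `O=Cc1cnc[nH]1` drawn next to `O=Cc1[c-][nH][cH+][nH]1`, the forecaster thought of a shift of one hydrogen between two ring neighbours. What the drawings say is plain enough. In `O=Cc1[nH]c[n:6][cH:1]1>>O=Cc1[nH][cH+][nH:6][c-:1]1` the hydrogen H1 sits on the ring carbon C1 at the start and on the adjacent ring nitrogen N6 at the end. C1-H1 breaks. N6-H1 forms. The product is drawn with a formal negative charge on C1 and a formal positive charge on the ring carbon between the two nitrogens. The formyl group hangs on the ring carbon next to C1. The reacting atoms C1, N6 and H1 make a ring of three atoms at the transition state.

Now the reasoning behind the guesses. The forecaster reasoned that, with no base or other helper around, H1 would have to bridge C1 and N6 while still bound to both. It expected both partial bonds to be long and bent in that arrangement. The forecaster judged that the charge-separated product should lie well above the neutral ring. From that it expected a transition state resembling the product, with the bond to carbon stretched a good deal and the bond to nitrogen already quite short. The hydrogen was expected to sit roughly midway, slightly closer to nitrogen. For the height of the climb, the forecaster thought of what such carbon-to-nitrogen shifts in azoles would cost. It mistakenly expected the formyl group to take some of the lone pair appearing on C1 (that pair lies in the ring plane, out of conjugation with the formyl group), and it guessed that this would ease the climb a little.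

Next, what the calculation gives, geometry to start with. H1 begins with C1-H1 measuring 1.09 Å at the reactant end of the path and finishes with N6-H1 measuring 1.01 Å at the product end of the path. In between, the saddle point shows 1.18 Å for N6-H1 and 1.36 Å for C1-H1 at the transition state, and it carries a single imaginary frequency of 1737i cm-1. As for the course of the path, the path has a single stage.

For how far the bonds have changed I need a convention: the bond orders are of Wiberg's kind, in the IAO basis and the charges are IAO charges, at B3LYP-D3(BJ)/def2-SVP. With that in hand, the two forming and breaking bonds have made 56% of their change in bond order on average at the transition state. The charges I want to remember are those of the carbon: the calculation gives -0.05 e on C1 at the reactant end of the path and -0.26 e on C1 at the transition state.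

Then the energies, and again a convention: energies are given in electronic energy at ωB97M-V/def2-TZVP//B3LYP-D3(BJ)/def2-SVP in the gas phase, unless something else is named, and a barrier is counted from the minimum at the reactant end of the path. The calculation gives an 85.5 kcal/mol barrier in electronic energy above the minimum at the reactant end of the path at ωB97M-V/def2-TZVP//B3LYP-D3(BJ)/def2-SVP in the gas phase. The far end of the path is reached with a reaction energy of 40.4 kcal/mol in electronic energy between the minima at the two ends of the path at ωB97M-V/def2-TZVP//B3LYP-D3(BJ)/def2-SVP in the gas phase.

Now guess by guess. On the new bond to nitrogen: the blind forecast of 1.32 Å for N6-H1 at the transition state came out 0.14 Å too long, which counts as a hit. On the bond to carbon: the forecast of 1.38 Å for C1-H1 came out 0.02 Å too long, which counts as a hit. On where the saddle point lies along the path: the blind forecast that the transition state would be late does not hold: the saddle point is central. On the energy: the blind forecast of 62.0 kcal/mol for the barrier in electronic energy above the minimum at the reactant end of the path at ωB97M-V/def2-TZVP//B3LYP-D3(BJ)/def2-SVP in the gas phase came out 23.5 kcal/mol too low.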